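For the step `O=C(Nc1ccccc1F)Nc1ccc2c([c:8]1[O-:9])S(=O)(=O)CC=C2.Fc1ccc([CH2:3][Br:7])cc1>>O=C(Nc1ccccc1F)Nc1ccc2c([c:8]1[O:9][CH2:3]c1ccc(F)cc1)S(=O)(=O)CC=C2.[Br-:7]`, which bonds change, what does the transition state look like, and how high is the barrier?

O9-C3 has to be made and C3-Br7 has to be broken. The step drawn here, read from left to right, is a displacement of halide from an alkyl halide by an aryloxide.

On the left, O9 carries the formal negative charge of the substrate and is bonded to the ring carbon C8. C8 has two ring neighbours: one bears the nitrogen of the urea, and the other bears the sulfur of the sulfone ring. C3 is a methylene carbon bonded to Br7 and to the fluorophenyl ring, and the fluorine stands para to the ring carbon that holds C3. On the right, O9 is bonded to both C8 and C3, and Br7 stands alone as bromide, so the formal negative charge has moved from O9 to Br7. C3 is the one atom shared by both reacting bonds. C8-O9 is drawn as a single bond on both sides, so the drawing alone says nothing about it.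

How long are the two reacting bonds at the saddle point, and how do O9, C3 and Br7 stand to one another there? The fluorobenzyl bromide has a C3-Br7 distance of 1.98 Å at the reactant end of the path. The saddle point shows O9-C3 at 1.90 Å and C3-Br7 at 2.65 Å at the transition state. The three atoms form an angle O9-C3-Br7 of 167° at the transition state. The product has an O9-C3 distance of 1.45 Å at the product end of the path.

For the next two questions, bond orders are Wiberg bond orders from GFN2-xTB and charges are GFN2-xTB charges, on the potential's geometries. What are the bond orders of the reacting bonds and of C8-O9 at the saddle point? The calculation has O9-C3 with a bond order of 0.42 at the transition state, C3-Br7 with a bond order of 0.35 and C8-O9 with a bond order of 1.25.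

Which partner gives up charge, and which takes it up? In the calculation, the substrate has given up charge at the transition state, and the fluorobenzyl bromide has taken up charge at the transition state.

How high is the barrier? For this last answer, what follows is electronic energy from OrbMol v2 in the gas phase, with each barrier counted from the complex of the two partners, wherever nothing else is named. The neural network potential OrbMol v2 was trained to reproduce ωB97M-V/def2-TZVPD; only one starting conformer was followed. The step has a 19.5 kcal/mol barrier.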